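`COc1ccc(-c2cccc[n:8]2)cc1.[CH2:7]1[O:3][O:4]1`

Read the drawing before believing anything about it. N8 is the ring nitrogen of a pyridine, and the ring carbon next to N8 carries a phenyl ring with a methoxy group at its far end. The partner is a three-membered ring of one carbon and two oxygens. Its carbon, C7, is a bare methylene, and its oxygens, O3 and O4, are bonded to each other. The whole change, as drawn, is `COc1ccc(-c2cccc[n:8]2)cc1.[CH2:7]1[O:3][O:4]1>>COc1ccc(-c2cccc[n+:8]2[O-:3])cc1.[CH2:7]=[O:4]`. As drawn, from left to right, this step is an oxidation of a pyridine at nitrogen to its N-oxide by a dioxirane. Which bonds must move? N8-O3 forms, O3-O4 breaks and O3-C7 breaks, while O4-C7 rises to a double bond.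

What could one expect from these structures alone? The forecaster pictured the lone pair of N8 attacking O3 and pushing O3-O4 apart. It reasoned that O3-C7 would survive the crossing. The forecaster concluded that the path would run in two stages, with O4 expelling O3 from C7 only after O3-O4 had gone. The forecaster expected O3-O4 to change before N8-O3, since stretching a weak bond should prepare the orbital that takes up the electron pair. A step that gives up a ring and a weak oxygen-oxygen bond should release much energy and should cross early. The forecaster reasoned that the bare C7 should keep the barrier low.

None of that is worth anything until it is tested, and two conventions come first. The setting, unless another is named: electronic energy, B3LYP-D3(BJ)/def2-SVP, the gas phase, with a barrier measured from the complex of the two partners. Bond orders are Wiberg bond orders in the IAO basis.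

Start with N8 and O3: how far apart do they stand, and what is left of O3-O4? The point at 24% of the stretch of the path in which the bonds change has an electronic energy at B3LYP-D3(BJ)/def2-SVP in the gas phase of 12.5 kcal/mol above the complex of the two partners, with 1.96 Å for N8-O3 (bond order 0.31), 1.78 Å for O3-O4 (0.63), 1.39 Å for O3-C7 (0.92).

Where does the transition state lie? The transition state comes at 37% of the stretch of the path in which the bonds change. The blind forecast that the transition state would be early holds: early or late is judged here by the bond orders: on average the three forming and breaking bonds have come 37% of their way at the transition state (early under 40%, late over 60%), which makes it early; the place on the way, in per cent of the stretch, is a second measure.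

Is O3-C7 keeping pace at that point? N8-O3 is further along than O3-C7 at the transition state, and at the transition state, O3-O4 is further along than O3-C7.

How high is the crossing? The calculation gives a barrier of 24.5 kcal/mol in electronic energy above the complex of the two partners at ωB97M-V/def2-TZVP//B3LYP-D3(BJ)/def2-SVP in the gas phase. The path's own figure is a barrier of 14.8 kcal/mol in electronic energy above the complex of the two partners at B3LYP-D3(BJ)/def2-SVP in the gas phase. The blind forecast of 12.0 kcal/mol for the barrier in electronic energy above the complex of the two partners at B3LYP-D3(BJ)/def2-SVP in the gas phase came out 2.8 kcal/mol too low.

Does O3-C7 trail O3-O4 along the path as well? Along the path O3-C7 lags behind O3-O4. On O3-O4 and N8-O3, the blind forecast that O3-O4 would change before N8-O3 along the path stays open: the calculation does not settle it.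

How many stages does the path have? The forecast that the path would run in two stages does not hold: the path runs in one stage.

Now look at O3-C7 beyond the crossing: how much of it remains? The point at 49% of the stretch of the path in which the bonds change has an electronic energy at B3LYP-D3(BJ)/def2-SVP in the gas phase of 10.8 kcal/mol above the complex of the two partners, with 1.61 Å for N8-O3 (bond order 0.77), 2.09 Å for O3-O4 (0.24), 1.56 Å for O3-C7 (0.64). The point at 49% of that stretch is not the path's end: its energy stands 44.2 kcal/mol above the minimum at the product end of the path. The step carries a reaction energy that comes to -33.4 kcal/mol in electronic energy between the minima at the two ends of the path at B3LYP-D3(BJ)/def2-SVP in the gas phase.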